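My first look falls on the structures: `CO[CH:2]=[C:9]=O.CC(C(C)C)=[C:1]=[O:4]>>CO[C@H:2]1[C:9](=O)[O:4]/[C:1]1=C(\C)C(C)C`. The forecaster thought of two ketenes closing a four-membered lactone ring.

As drawn, from left to right, this step is a [2+2] cycloaddition of two ketenes to a 4-alkylidene beta-lactone (the diketene type).

Partner A is `CO[CH:2]=[C:9]=O`, which bears C2 and C9, and partner B is `CC(=[C:1]=[O:4])C(C)C`, which bears C1 and O4.

I read the drawing before anything else. C2 carries the methoxy group and one hydrogen. C9 is the central carbon of partner A. C1 is the central carbon of partner B, and O4 sits on it. The far end of that ketene carries a methyl group and an isopropyl group. C2-C1 forms. C9-O4 forms. C2-C9 drops to a single bond, and C1-O4 drops to a single bond. The product holds a four-membered ring.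

Now the forecast, step by step. The forecaster reasoned that the terminal carbon of a ketene is nucleophilic and that the central carbon of its partner is electrophilic. It expected the carbon-carbon bond to form first, with the oxygen swinging in afterwards. The forecaster argued that the methoxy group on C2 would act as a donor and lower the barrier below that of the parent ketenes. It also reasoned that distorting two closed-shell molecules would still cost energy. The forecaster settled on a moderate barrier for a thermal four-ring formation. It reasoned that C2-C1 should be forming at the saddle point, and that C9-O4 should still be long. The forecaster concluded that the transition state should be early because one bond would have barely begun and the fragments would stay close to their own geometries.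

I turn to the calculation now, one item at a time. Unless something else is named, an energy here is an electronic energy with zero-point energy at ωB97M-V/def2-TZVP on geometries from B3LYP-D3(BJ)/def2-SVP in the gas phase, and a barrier is counted from the separated molecules.

Is there a single saddle point to speak of? The optimised structure has a single imaginary frequency of 356i cm-1. Along the path the bonds change in one stage.

How high is it? I take the levels in turn. The barrier in electronic energy with zero-point energy above the separated molecules in the gas phase, always with the saddle point and the minima on both sides as optimised at B3LYP-D3(BJ)/def2-SVP, comes to 13.5 kcal/mol at B3LYP-D3(BJ)/def2-SVP, 11.3 kcal/mol at B3LYP-D3(BJ)/6-31G(d), 15.4 kcal/mol at M06-2X/6-31G(d), 17.0 kcal/mol at ωB97X-D/def2-SVP and 17.0 kcal/mol at ωB97M-V/def2-TZVP. The blind forecast of 23.0 kcal/mol for the barrier in electronic energy with zero-point energy above the separated molecules at ωB97M-V/def2-TZVP//B3LYP-D3(BJ)/def2-SVP in the gas phase lies 6.0 kcal/mol over the calculated value.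

I note the far end of the step too. Across the whole step I get a reaction energy in electronic energy with zero-point energy between the separate, relaxed molecules of the two sides at ωB97M-V/def2-TZVP//B3LYP-D3(BJ)/def2-SVP in the gas phase that comes to -37.8 kcal/mol.

How is the cost of the climb split? The 12.6 kcal/mol of electronic energy to distort partner A, the 12.3 kcal/mol of electronic energy to distort partner B and the electronic interaction energy of -12.7 kcal/mol between them add up to the barrier of 12.2 kcal/mol in electronic energy above the separated molecules at B3LYP-D3(BJ)/def2-SVP in the gas phase. The electronic distortion energy of partner A at B3LYP-D3(BJ)/def2-SVP in the gas phase, 12.6 kcal/mol, and that of partner B, 12.3 kcal/mol, are about the same.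

Which orbitals should I pair? The gap from the HOMO of partner B to the LUMO of partner A at B3LYP-D3(BJ)/def2-SVP, 4.2 eV, is smaller than the gap from the HOMO of partner A to the LUMO of partner B at B3LYP-D3(BJ)/def2-SVP, 4.9 eV.

Which way does charge go? I fix the terms for that. Bond orders are Wiberg bond orders in the IAO basis and charges are IAO charges, at B3LYP-D3(BJ)/def2-SVP. Partner A has given up 0.19 e of charge at the transition state, and partner B has taken up 0.19 e of charge at the transition state.

Now the bond between the two carbons. The saddle-point geometry has C2-C1 at 2.14 Å at the transition state, against C2-C1 at 1.52 Å at the product end of the path. The blind forecast of 2.08 Å for C2-C1 at the transition state is 0.06 Å shorter than the calculated value and counts as a hit.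

On to the bond between carbon and oxygen. Here I find C9-O4 at 2.10 Å, against C9-O4 at 1.39 Å at the product end of the path. The blind forecast of 2.55 Å for C9-O4 at the transition state is 0.45 Å longer than the calculated value.

How far have the bonds come? I start with the two new ones, which show a bond order of 0.30 for C2-C1 and a bond order of 0.22 for C9-O4. For the two old ketene bonds I note a bond order of 1.34 for C2-C9 and a bond order of 1.59 for C1-O4. C2-C1 has covered 31% of the way to its product bond order, and C9-O4 has covered 21% of the way to its product bond order. The two forming bonds have made 26% of their change in bond order on average. I also write down a synchronicity of 0.82 at the transition state.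

One question remains, the place of the saddle point on the path: the blind forecast that the transition state would be early holds: the saddle point is early.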